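Notes on the reacting atoms and what sits on them. In the imine `Cc1cccc(/[CH:2]=[N:3]/C)c1`, a double bond joins C2 and N3; C2 carries a hydrogen and a phenyl ring with a methyl group meta to C2, and N3 carries a methyl group. In the nitrile sulfide `[CH:8]#[N+:5][S-:9]`, C8 carries one hydrogen and is triple-bonded to N5, and N5 links C8 to S9; N5 is formally positive and S9 formally negative. The product is `Cc1cccc([C@@H:2]2[CH:8]=[N:5][S:9][N:3]2C)c1`. As drawn, from left to right, this step is a 1,3-dipolar cycloaddition of a nitrile sulfide to an imine. This way round is one of two ways in which these two partners could add; calculation alone does not settle which way such partners take in an experiment.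

The product is a five-membered ring of two carbons, two nitrogens and one sulfur, and it has no formal charges. Two bonds form. C8-C2 is a new bond, joining the carbon of the nitrile sulfide to the imine carbon. S9-N3 is a new bond as well, joining the sulfur end to the imine nitrogen. No bond breaks outright. C2-N3 drops to a single bond. C8-N5, a triple bond on the reactant side, is a double bond on the product side. In the product, C2 carries four different groups: a hydrogen, the aryl ring, C8 and N3. It is a stereocentre, drawn as one configuration. N3 has three neighbours: its methyl group, C2 and S9.

Each reaction energy is taken between the separate, relaxed molecules of the two sides; electronic energies in the gas phase are used throughout; one set of geometries, optimised at B3LYP-D3(BJ)/def2-SVP, serves both levels. This step's reaction energy reads -25.2 kcal/mol at B3LYP-D3(BJ)/def2-SVP and -24.2 kcal/mol at B3LYP-D3(BJ)/def2-TZVP: a shift of +1.0 kcal/mol. Over 69 counted steps of this class, the shift has its median at +5.1 kcal/mol; +3.6 kcal/mol to +6.6 kcal/mol holds eight of ten; not among those counted, this step lies under that span. Given a further step of the class, the reaction energy at B3LYP-D3(BJ)/def2-TZVP is estimated as the one at B3LYP-D3(BJ)/def2-SVP plus 5.1 kcal/mol, allowing 1.5 kcal/mol, as far as that span reaches from the median; such a margin covers the move from one level to the other and says nothing of the error left at the second. Applied to this step, the rule turns -25.2 kcal/mol into -20.1 kcal/mol (plus 5.1 kcal/mol), where B3LYP-D3(BJ)/def2-TZVP gives -24.2 kcal/mol; the difference, 4.1 kcal/mol, is outside the margin. This step's reaction energy is better taken from ωB97M-V/def2-TZVP, which on the same geometries gives -34.8 kcal/mol.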